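`C[N+:4]([B-:5](Cl)(Cl)[CH2:6][CH:9]=[CH2:1])=[CH2:8]`

You have two bonds to watch here, C1-C8 and C6-B5, one to make and one to break: `C[N+:4]([B-:5](Cl)(Cl)[CH2:6][CH:9]=[CH2:1])=[CH2:8]>>C[N:4]([B:5](Cl)Cl)[CH2:8][CH2:1][CH:9]=[CH2:6]`. As drawn, from left to right, this step is a transfer of the allyl group from boron to the imine carbon within the adduct of an allylborane with an imine, over a ring of six, giving an aminoborane. What do you see in the reactant, `[CH2:1]=[CH:9][CH2:6][B-:5](Cl)(Cl)[N+:4](=[CH2:8])C`? Boron B5 carries two chlorines, nitrogen N4 and the allyl chain through C6, and it bears the formal minus charge. N4 bears the formal plus charge, a methyl group and a double bond to the methylene carbon C8. What changes? C1, the methylene end of the allyl chain, forms the new bond to C8, and C6-B5 breaks. C9-C6 rises to a double bond. C1-C9 drops to a single bond, and N4-C8 drops to a single bond. And the product, `[CH2:6]=[CH:9][CH2:1][CH2:8][N:4](C)[B:5](Cl)Cl`? It has no formal charges, and its chain runs from N4 through C8 and ends at the methylene carbon C6. The ring at the saddle point is a chair. Every structure stays as optimised in the gas phase; a solvent model changes the energy alone; the barriers told here are electronic energies, all at B3LYP-D3(BJ)/def2-SVP; each barrier stands above the reactant at its lowest located minimum. From the gas phase to a conductor-like polarizable continuum model of acetonitrile this step's barrier goes from 6.4 kcal/mol to 8.1 kcal/mol; the shift with the change of medium is +1.7 kcal/mol. Looking at all 81 counted steps of this class, the same change of medium shifts the barrier by +2.1 kcal/mol in the median, and by +0.9 kcal/mol to +3.2 kcal/mol in eight of ten; this step is one of the counted; it lies within that span. As for a further step of this class, the class's rule gives that step's barrier in the conductor-like model of acetonitrile as the one in the gas phase plus 2.1 kcal/mol, the margin being 1.2 kcal/mol, the span's greatest distance from the median; such a margin leaves the continuum model's own error aside; more than half of the median shift is margin here (1.2 kcal/mol of 2.1 kcal/mol): the direction carries to a further step, the size much less so. On the present step 6.4 kcal/mol plus 2.1 kcal/mol comes out at 8.5 kcal/mol; computed in the conductor-like model of acetonitrile, the barrier is 8.1 kcal/mol, so that 0.4 kcal/mol lies between the two, inside the margin; the barrier in the gas phase, left as it is, lies 1.7 kcal/mol from the value computed in the conductor-like model of acetonitrile.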